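`CCC(=O)[C:4]1=[CH:5][C:2](=O)[C@@H:8]1OC>>CCC(=O)/[C:4]([CH:5]=[C:2]=O)=[CH:8]/OC`

`CO[C@@H:8]1[C:2](=O)[CH:5]=[C:4]1O[Si](C)(C)C>>CO/[CH:8]=[C:4](/O[Si](C)(C)C)[CH:5]=[C:2]=O`

Taken from left to right as drawn, the one reaction is an electrocyclic ring opening of a cyclobutenone to a vinylketene and so is the other.

The single change between the two structures is the group on C4: a propanoyl group, bonded through its carbonyl carbon, in the propanoyl member, and a trimethylsiloxy group, bonded through its oxygen, in the trimethylsiloxy member. On the left-hand side of each reaction stands a four-membered ring of C2, C5, C4 and C8, with a ketone carbonyl at C2, a double bond between C4 and C5, and a methoxy group on C8. On the right-hand side stands an open-chain vinylketene, with C2 and C5 as the ketene carbons and C8 as the alkene carbon that bears the methoxy group. In both reactions C2-C8 breaks, and no new connection between atoms appears. C2-C5 rises to a double bond, C4-C8 rises to a double bond, and C5-C4 drops to a single bond. On each side the changed group stands on C4, an atom of both C4-C8 and C5-C4, and C4 is next to C8, one end of the bond that breaks.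

The four reaction energies are electronic energies, computed at B3LYP-D3(BJ)/def2-SVP; for both members the reaction energy is taken between the reactant and the product, each at its lowest located minimum, right-hand side less left-hand side; lower means further towards the negative; at 1.0 kcal/mol or less apart, two reaction energies are too close to call; reactants and products keep their gas-phase structures, and the solvent model is applied to these in a single-point calculation.

In the gas phase, -13.5 kcal/mol is computed as the reaction energy of the propanoyl member, 3.7 kcal/mol as that of the trimethylsiloxy member; the propanoyl member's reaction energy is the lower of the two, by 17.2 kcal/mol.

For the reaction energy in a conductor-like polarizable continuum model of acetonitrile the calculation returns -13.3 kcal/mol for the propanoyl member and 5.5 kcal/mol for the trimethylsiloxy member; the propanoyl member's reaction energy is the lower of the two, by 18.8 kcal/mol.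

The trimethylsiloxy member's reaction energy less the propanoyl member's equals the energy of an exchange on paper, in which the trimethylsiloxy member's reaction runs forwards and the propanoyl member's backwards.

On going from the gas phase to the conductor-like model of acetonitrile the reaction energy of the propanoyl member shifts by +0.2 kcal/mol, the one of the trimethylsiloxy member by +1.8 kcal/mol; with its sign, the difference is +17.2 kcal/mol before and +18.8 kcal/mol after the change, 1.6 kcal/mol apart.

For this class the count runs over 275 pairs, which draw on 256 reactions: this change of medium shifts a reaction energy by 1.8 kcal/mol and the difference within a pair by 0.5 kcal/mol, median sizes; in eight pairs out of ten the difference changes by at most 1.0 kcal/mol; 198 pairs can be ranked in the gas phase, and in the conductor-like model of acetonitrile the ranking is unchanged in 184, reversed in none and lost, as too close, in 14; that count includes this pair.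

Looking ahead to the next pair of this class, the difference in the conductor-like model of acetonitrile can be put equal to the one in the gas phase, a rule that is off by 1.0 kcal/mol or less eight times out of ten; of the 198 ranked pairs the ranking survives in 184; one reaction energy alone shifts by 1.8 kcal/mol in the median, at least double the 0.5 kcal/mol of a difference; what is measured is the change of medium, not the error of the continuum model.

For this pair the rule is off by 1.6 kcal/mol, a miss outside the 1.0 kcal/mol that covers eight pairs in ten; and the propanoyl member keeps the lower reaction energy from the gas phase to the conductor-like model of acetonitrile.

How often such an estimate holds was counted on some computed cases of the class; for further cases it may hold less often.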